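Start from the drawing, whose labels name the bonds to be made and broken: `COC(=O)[c:5]1[n:1][n:9][cH:3][n:8][n:11]1.C[Si](C)(C)[C:10]#[CH:7]>>COC(=O)[C@:5]12[N:1]=[N:9][C@H:3]([N:8]=[N:11]1)[C:10]([Si](C)(C)C)=[CH:7]2`. The step drawn here, read from left to right, is a Diels-Alder reaction of an azine with an alkyne. Two bonds have to be made, C5-C7 and C3-C10, and no bond on the drawing breaks. The azine is a six-membered ring of four nitrogens and two carbons, with the nitrogens in adjacent pairs, N1 joined to N9 and N8 joined to N11. The two ring carbons stand opposite each other: C5 carries the methyl ester group and C3 carries a hydrogen. The alkyne is a terminal one with the triple bond C7-C10: C10 carries the trimethylsilyl group and C7 carries a hydrogen. In the ring, C5-N1, C5-N11, N9-C3 and N8-C3 each drop to a single bond, while N1-N9 and N11-N8 each rise to a double bond. C7-C10 drops from a triple to a double bond. The product is bicyclic: C5 and C3 are now bridgehead carbons, linked by three two-atom bridges, namely the two nitrogen pairs and the C7-C10 unit. C5 now bears the ester group on a carbon with four single bonds, C3 keeps its hydrogen in the same kind of centre, and the new alkene carries the silyl group on C10 and a hydrogen on C7.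

The two barriers are taken from the separated molecules; one level serves throughout, B3LYP-D3(BJ)/def2-SVP in the gas phase, for geometries and harmonic frequencies too; in this class two molecules meet at the saddle point. To the electronic barrier is added the change in zero-point energy, the energy that a molecule's vibrations keep even at absolute zero. A correction of +1.0 kcal/mol leads from this step's barrier of 7.3 kcal/mol in electronic energy to 8.3 kcal/mol with zero-point energy. Four in five corrections among 182 counted steps of this class fall between +0.8 kcal/mol and +1.5 kcal/mol; the median is +1.1 kcal/mol; the step told here lies inside that range. A margin of 0.4 kcal/mol around the electronic barrier plus 1.1 kcal/mol took in at least four in five of these steps: keep it for a further step. Applied here the rule yields 8.4 kcal/mol, the calculation 8.3 kcal/mol; that leaves 0.1 kcal/mol, which is inside the margin.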